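How high is the barrier to turning over the amide in these compounds? The drawings are compound P, `c1c(OC)c(ccc1N[C:2](=O)[C:7](=[O:4])[N:1]([CH3:6])[c:3]1cccc[cH:5]1)-c1cnco1`, and compound Q, `COc1c(OC2CCCC2)c[c:10]([C:14]([N:9]([CH3:8])[c:12]2ncccc2)=[O:11])[cH:13]c1`. Behind the coordinates and energies stands a neural network potential, OrbMol v2. The moving bond is C7-N1 in compound P and C14-N9 in compound Q. The step, each time, is a rotation about the carbon-nitrogen bond of an N-aryl amide. The drawings share a good deal at that bond: in each, the nitrogen carries a methyl group and an aromatic ring, and the carbon carries the carbonyl oxygen. They part at the neighbours. In compound P, C7 is bonded to C2, another carbonyl carbon, which leads through a further amide link to a benzene ring bearing a methoxy group and an oxazole ring; the ring on N1 is a plain phenyl. In compound Q, C14 is bonded directly to C10 of a benzene ring bearing methoxy and cyclopentyloxy groups, and the ring on N9 is a pyridine whose ring nitrogen sits beside C12.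

Begin with the energy of compound P. Numbers mean gas-phase electronic energy, counted from the starting form. The turn takes a climb of 15.3 kcal/mol to the saddle point for compound P. A single starting conformer stands behind each barrier. The step of compound P ends 1.5 kcal/mol above its start. That leaves a return barrier of compound P of 13.8 kcal/mol.

Now follow the methyl group and the phenyl ring through the turn. The side of O4 of compound P is held by C6 before the turn and by C3 after the turn. The torsion angle O4-C7-N1-C6 of compound P moves from about 0° through 114° in the transition state to about 175°. The dihedral angle O4-C7-N1-C3 of compound P reads -104° in the transition structure, against about 160° before the turn and about -5° after the turn. At the saddle point C6 and C3 of compound P straddle the carbonyl plane and lean away from O4. Then look at the bond itself. C7-N1 of compound P reads 1.42 Å in the transition state, against 1.35 Å before the turn and 1.35 Å after the turn. The sum of the three bond angles at N1 of compound P moves from 358° through about 350° at the saddle to 360°. Before the turn C7-O4 of compound P is 1.22 Å, at the saddle point 1.20 Å, after the turn 1.22 Å. C7-C2 of compound P keeps the value 1.55 Å from start to end. The motion reaches beyond the amide too. The group joined through N1-C3 of compound P turns as well. The tilt about N1-C3, counted from flat, of compound P moves from about 60° through about 35° at the saddle to about 60°.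

Compound Q comes next. Its turn passes through a saddle point 9.0 kcal/mol above the start for compound Q. Counted from the start, the final form of compound Q is 2.5 kcal/mol higher. The same count gives 6.5 kcal/mol for the reverse step of compound Q.

The methyl group and the pyridine ring trade places here as well. Before the turn C8 of compound Q stands on the side of O11, and after the turn C12 does. The torsion angle O11-C14-N9-C8 of compound Q is about 10° before the turn, 75° at the saddle point and about 150° after the turn. Before the turn the torsion angle O11-C14-N9-C12 of compound Q is about -155°, at the saddle point -73°, after the turn about -20°. At the transition state C8 and C12 of compound Q straddle the carbonyl plane and lean toward O11. The bond and its nitrogen come after that. C14-N9 of compound Q is 1.38 Å before the turn, 1.44 Å in the transition state and 1.39 Å after the turn. Before the turn the total of the bond angles around N9 of compound Q is 359°, at the transition state about 350°, after the turn 359°. C14-O11 of compound Q is 1.22 Å before the turn, 1.20 Å in the transition structure and 1.21 Å after the turn. At the transition state C14-C10 of compound Q comes to 1.48 Å; it is 1.50 Å before the turn and 1.50 Å after the turn. Both rings on this amide join in. The group joined through C10-C14 of compound Q turns as well. The twist about C10-C14 (zero when flat) of compound Q reads about 5° in the transition state, against about 35° before the turn and about 35° after the turn. A turn about N9-C12 of compound Q comes with the motion.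

Now set the barriers side by side. From compound Q to compound P the barrier goes up by 6.3 kcal/mol. Recall that C7 carries a carbonyl neighbour and C14 a benzene ring, and that N1 holds a phenyl ring and N9 a pyridine ring. These are different molecules, so a gap in barrier need not come from the axis alone. Keep the paths in view as well. Each molecule has a single located saddle point here, and others may exist. A last note on the calculation behind all of this. The potential approximates ωB97M-V with def2-TZVPD.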